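`[nH]1cc(/C=N/Nc2scc(n2)-c2cc(OC)c[c:4]c2OC[CH:3]=[CH2:5])c2ccccc12`

How high is the barrier when the radical carbon C4 of this aryl ring reaches for C5, the terminal carbon of its own allyl group? I write the step down, labels and all: `[nH]1cc(/C=N/Nc2scc(n2)-c2cc(OC)c[c:4]c2OC[CH:3]=[CH2:5])c2ccccc12>>[CH2:5]1[c:4]2cc(cc(c2OC[CH:3]1)-c1nc(sc1)N/N=C/c1c[nH]c2c1cccc2)OC`

Read left to right, the step is a six-membered ring closure by an aryl radical onto an allyl group.

I read the reactant. C4 is the radical centre, and it sits in the ring bearing the methoxy group. Its neighbour in the ring carries the ether oxygen. From that oxygen I go through a methylene group to C3, and C3 is double-bonded to C5. The ring carbon beyond the ether carbon bears the thiazole. A single ring carbon separates C4 from the carbon with the methoxy group.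

Now the bonds. C5-C4 forms. C5-C3 becomes a single bond. In the drawing, nothing breaks. In the product, a new six-membered ring shares an edge with the aryl ring. The radical now sits on C3.

Two questions come next. How close are the two carbons at the saddle point, and how much has the double bond stretched? I begin with the reactant, which has a C5-C3 separation of 1.32 Å at the start of the path. The calculation then places C5-C4 measuring 2.32 Å at the saddle, alongside C5-C3 measuring 1.34 Å in the transition structure.

Now I need an energy, and I fix the terms: gas-phase free energy (Grimme's treatment of low modes, 298 K, 1 atm) is meant, counted from the path's first minimum. Behind both geometries and energies stands OrbMol v2 (a neural network potential).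

How high is the climb? This step has an 8.0 kcal/mol barrier. The path started from one initial conformer.

Where does it finish? The new ring shows C5-C4 at 1.51 Å at the product end of the path, alongside C5-C3 measuring 1.49 Å at the product end of the path. The balance of the step is a reaction energy of -36.5 kcal/mol, from one end of the path to the other. The potential was trained to match ωB97M-V in def2-TZVPD.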